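`CS/[CH:2]=[CH:6]/[CH:8]=[CH2:1].c1coc([CH:9]=[O:5])n1`

Let me read the structures. A methylthio group sits on C2, one end of the diene. C1 at the other end is a bare methylene. C9 is an aldehyde carbon with O5 as its oxygen, and C9 carries a five-membered ring holding one oxygen and one nitrogen. I write the step down: `CS/[CH:2]=[CH:6]/[CH:8]=[CH2:1].c1coc([CH:9]=[O:5])n1>>CS[C@@H:2]1[CH:6]=[CH:8][CH2:1][O:5][C@@H:9]1c1ncco1`.

Two bonds must form: C2-C9 and C1-O5. C9-O5 drops to a single bond. C2-C6 drops to a single bond. C8-C1 drops to a single bond. C6-C8 rises to a double bond. The step drawn here, read from left to right, is a hetero-Diels-Alder reaction of a diene with a heterodienophile.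

At the saddle point the reacting atoms form a ring of six atoms, and the shape is endo. I fix the geometry now: the saddle point and the minima on both sides were optimised at B3LYP-D3(BJ)/def2-SVP. Every other level is a single point on those geometries.

What does each other level do to the barrier? In which direction, and by how many kilocalories? What is the barrier at each level? And the reaction energy?

Unless something else is named, barriers are counted from the separated molecules and given in electronic energy, in the gas phase, at B3LYP-D3(BJ)/def2-SVP.

I go through the other levels one name after another. Going from B3LYP-D3(BJ)/def2-SVP to B3LYP/6-31G(d)//B3LYP-D3(BJ)/def2-SVP, in electronic energy in the gas phase, raises the barrier, counted from the separated molecules, by 10.8 kcal/mol. Two levels share a name next, one basis set after the other. Going from B3LYP-D3(BJ)/def2-SVP to M06-2X/6-31G(d)//B3LYP-D3(BJ)/def2-SVP, in electronic energy in the gas phase, raises the barrier, counted from the separated molecules, by 1.9 kcal/mol. Going from B3LYP-D3(BJ)/def2-SVP to M06-2X/6-311+G(d,p)//B3LYP-D3(BJ)/def2-SVP, in electronic energy in the gas phase, raises the barrier, counted from the separated molecules, by 3.9 kcal/mol. One level remains. Going from B3LYP-D3(BJ)/def2-SVP to ωB97X-D/def2-SVP//B3LYP-D3(BJ)/def2-SVP, in electronic energy in the gas phase, raises the barrier, counted from the separated molecules, by 4.4 kcal/mol.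

The shifts are done. Now I want the barriers themselves, in the same order of levels. I anchor on a 16.4 kcal/mol barrier above the separated molecules, in electronic energy at B3LYP-D3(BJ)/def2-SVP in the gas phase. The calculation then gives a 27.2 kcal/mol barrier above the separated molecules, in electronic energy at B3LYP/6-31G(d)//B3LYP-D3(BJ)/def2-SVP in the gas phase. Next comes an 18.3 kcal/mol barrier above the separated molecules, in electronic energy at M06-2X/6-31G(d)//B3LYP-D3(BJ)/def2-SVP in the gas phase. The larger basis set of that pair brings a 20.3 kcal/mol barrier above the separated molecules, in electronic energy at M06-2X/6-311+G(d,p)//B3LYP-D3(BJ)/def2-SVP in the gas phase. I close the row with a 20.8 kcal/mol barrier above the separated molecules, in electronic energy at ωB97X-D/def2-SVP//B3LYP-D3(BJ)/def2-SVP in the gas phase.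

Now the two ends of the step, in the same order. I begin with a -23.1 kcal/mol reaction energy between the separate, relaxed molecules of the two sides, in electronic energy at B3LYP-D3(BJ)/def2-SVP in the gas phase. Then I write down a -12.4 kcal/mol reaction energy between the separate, relaxed molecules of the two sides, in electronic energy at B3LYP/6-31G(d)//B3LYP-D3(BJ)/def2-SVP in the gas phase. Next stands a -30.5 kcal/mol reaction energy between the separate, relaxed molecules of the two sides, in electronic energy at M06-2X/6-31G(d)//B3LYP-D3(BJ)/def2-SVP in the gas phase. I add a -26.9 kcal/mol reaction energy between the separate, relaxed molecules of the two sides, in electronic energy at M06-2X/6-311+G(d,p)//B3LYP-D3(BJ)/def2-SVP in the gas phase. I finish with a -29.2 kcal/mol reaction energy between the separate, relaxed molecules of the two sides, in electronic energy at ωB97X-D/def2-SVP//B3LYP-D3(BJ)/def2-SVP in the gas phase.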